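`C[C:9](CO)=[CH2:10].Fc1cc(F)cc([C:1](=[O:6])[O:4][OH:5])c1`

In the alkene, C9 carries a methyl group and a hydroxymethyl group, and its double-bond partner C10 is a methylene end. In the peracid, C1 is double-bonded to O6, single-bonded to O4 and attached to a phenyl ring with two fluorine atoms, both meta to C1; O4 is joined to O5, and O5 carries H5. The reaction as drawn is `C[C:9](CO)=[CH2:10].Fc1cc(F)cc([C:1](=[O:6])[O:4][OH:5])c1>>C[C@:9]1(CO)[CH2:10][O:5]1.Fc1cc(F)cc([C:1]([OH:6])=[O:4])c1`. As drawn, from left to right, this step is an epoxidation of an alkene by a peracid (the Prilezhaev reaction). As drawn, C10-O5 and C9-O5 form, O5-O4 and O5-H5 break, and H5-O6 forms; C10-C9 and C1-O6 each drop to a single bond, and O4-C1 rises to a double bond. The alkene's product is an epoxide, a three-membered ring, and the peracid's product is a carboxylic acid.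

From the structures alone, the forecaster reasoned that the methyl group would make the alkene more nucleophilic. The forecaster judged the hydroxymethyl group to be mildly withdrawing. The forecaster expected the two fluorine atoms to make the peracid more electrophilic and to lower the barrier. For the energy of the whole step, the forecaster reasoned that a carbon-carbon pi bond and a weak oxygen-oxygen bond would be traded for two strong carbon-oxygen bonds. The forecaster expected this exchange to release energy. The three-membered ring was expected to offset part of that gain.

The setting, unless another is named: electronic energy, ωB97M-V/def2-TZVP//B3LYP-D3(BJ)/def2-SVP, the gas phase, with a barrier measured from the separated molecules. For the barrier itself, the blind forecast of 15.0 kcal/mol for the barrier in electronic energy above the separated molecules at ωB97M-V/def2-TZVP//B3LYP-D3(BJ)/def2-SVP in the gas phase was 2.5 kcal/mol too low. The calculation arrives at a barrier that comes to 17.5 kcal/mol in electronic energy above the separated molecules at ωB97M-V/def2-TZVP//B3LYP-D3(BJ)/def2-SVP in the gas phase. Other levels can be laid over the same geometries. One set of structures, the saddle point and the minima on both sides as optimised at B3LYP-D3(BJ)/def2-SVP, gives a barrier in electronic energy above the separated molecules in the gas phase of 5.0 kcal/mol at B3LYP-D3(BJ)/def2-SVP, 8.4 kcal/mol at B3LYP/6-31G(d), 18.0 kcal/mol at M06-2X/6-31G(d), 11.5 kcal/mol at PBE0-D3(BJ)/def2-TZVP and 17.5 kcal/mol at ωB97M-V/def2-TZVP. Each of the other levels can also be set against the level of the geometries. In electronic energy in the gas phase, the change from B3LYP-D3(BJ)/def2-SVP to B3LYP/6-31G(d)//B3LYP-D3(BJ)/def2-SVP raises the barrier, counted from the separated molecules, by 3.4 kcal/mol. In electronic energy in the gas phase, the change from B3LYP-D3(BJ)/def2-SVP to PBE0-D3(BJ)/def2-TZVP//B3LYP-D3(BJ)/def2-SVP raises the barrier, counted from the separated molecules, by 6.5 kcal/mol. In electronic energy in the gas phase, the change from B3LYP-D3(BJ)/def2-SVP to M06-2X/6-31G(d)//B3LYP-D3(BJ)/def2-SVP raises the barrier, counted from the separated molecules, by 13.0 kcal/mol.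

What remains is where the step leads. The blind forecast of -50.0 kcal/mol for the reaction energy in electronic energy between the separate, relaxed molecules of the two sides at ωB97M-V/def2-TZVP//B3LYP-D3(BJ)/def2-SVP in the gas phase was 4.7 kcal/mol too high. The step has a reaction energy that comes to -54.7 kcal/mol in electronic energy between the separate, relaxed molecules of the two sides at ωB97M-V/def2-TZVP//B3LYP-D3(BJ)/def2-SVP in the gas phase. The path shows a reaction energy that comes to -61.5 kcal/mol in electronic energy between the minima at the two ends of the path at ωB97M-V/def2-TZVP//B3LYP-D3(BJ)/def2-SVP in the gas phase. The structures give a reaction energy that comes to -62.1 kcal/mol in electronic energy between the minima at the two ends of the path at B3LYP-D3(BJ)/def2-SVP in the gas phase.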